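The step `N[C:3](=O)[CH:4](O)[C-:6]=[NH2+:8]>>N[C:3](=O)/[C:6]([NH2:8])=[CH:4]\O` puts four labelled atoms in play. C3 is the carbonyl carbon of a primary amide group, and it carries the carbonyl oxygen and the amide nitrogen. C4, next to it, bears a hydroxyl group and one hydrogen. C6, on the other side of C4, bears no hydrogen and is doubly bonded to N8, which bears two hydrogens. The class of this step gathers steps that start from one molecule, drawn from a public data set and recomputed alike, in each of which, as here, a carbon-carbon bond forms, a carbon-carbon bond breaks, a carbon-carbon single bond becomes a double bond and a carbon-nitrogen double bond becomes a single bond. The sorting looks at the changing bonds and at which of them share an atom, at nothing beyond in the molecule; the members hold up to 10 non-hydrogen atoms. The reactant is an open chain of three carbons, uncharged as a whole, with a formal negative charge on C6 and a formal positive charge on the adjacent N8. The amide group stands at one end of that chain and N8 at the other, with C4 between them. C3-C4 breaks and C3-C6 forms, which takes the amide group off C4 and places it on C6 in the same step. C6-N8 drops to a single bond, and C6-C4 rises to a double bond. The product carries no formal charge: C6 now bears the amide group and an amino group, and C4 bears the hydroxyl group and its hydrogen across the new carbon-carbon double bond. Gas phase, electronic energies, barriers from the minimum at the reactant end of the path; the geometries come from B3LYP-D3(BJ)/def2-SVP. 22.7 kcal/mol at B3LYP-D3(BJ)/def2-SVP, 25.5 kcal/mol at ωB97M-V/def2-TZVP: this step's barrier moves by +2.8 kcal/mol between the two. Over 137 steps of the class, computed alike, that change has a median of +3.5 kcal/mol; its middle eight tenths run from +1.8 kcal/mol to +5.4 kcal/mol: this step lies inside that span. Take the barrier at B3LYP-D3(BJ)/def2-SVP of a next step computed alike and add the median of its class; the barrier at ωB97M-V/def2-TZVP should lie within 1.9 kcal/mol of that: eight of ten or more of the counted steps lay inside. This step's own barriers, 22.7 kcal/mol at B3LYP-D3(BJ)/def2-SVP and 25.5 kcal/mol at ωB97M-V/def2-TZVP, differ by 2.8 kcal/mol; once the median is added the distance is 0.7 kcal/mol (the sum: 26.2 kcal/mol): within the allowance. The 137 steps counted include this step.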